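The bonds to be made and broken are named by the labels of the step as drawn: `CC[C:6]([C-:7](S(C)(=O)=O)[N+:4](C)=[CH2:5])=[O:3]>>CC[C:6]1=[C:7](S(C)(=O)=O)[N:4](C)[CH2:5][O:3]1`. The step drawn here, read from left to right, is a ring closure of an acyl azomethine ylide to a 4-oxazoline.

C5-O3 is the new bond, and it is the one bond that forms. No bond between two labelled atoms is lost outright. N4-C5 drops to a single bond, C6-O3 drops to a single bond, and C7-C6 rises to a double bond. There is one molecule on each side, and both ends of the new bond belong to it. On the left stands `[CH2:5]=[N+:4](C)[C-:7]([C:6](=[O:3])CC)S(C)(=O)=O`, an open chain with formal charges of opposite sign, plus on N4 and minus on C7. Its methylene end is C5. N4 carries a methyl group. C7 carries a methylsulfonyl group. C6 is the carbonyl carbon of the acyl group, with O3 as its oxygen, and it bears an ethyl group. On the right stands `CC[C:6]1=[C:7](S(C)(=O)=O)[N:4](C)[CH2:5][O:3]1`, a neutral five-membered ring with one oxygen and one nitrogen in it and one carbon-carbon double bond. The methylene carbon C5 now lies between N4 and O3. O3, the carbonyl oxygen on the left, is an ether oxygen on the right. N4 is a neutral amine nitrogen, and C7 is a neutral alkene carbon.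

The class is one in which one molecule becomes another; both reaction energies are taken between the reactant and the product, each at its lowest located minimum, the reactant side's energy being taken off the product side's; energies, geometries and harmonic frequencies alike come from B3LYP-D3(BJ)/def2-SVP, gas phase; free energies are for ideal gases at 298.15 K, each species at 1 atm; the entropy term of a correction is minus that temperature times the change of entropy, so a loss of entropy gives it a plus sign. In electronic energy the reaction energy is -11.6 kcal/mol, in free energy -10.1 kcal/mol: this step's correction comes to +1.5 kcal/mol. The number of molecules stays the same, so translation and nearly all rotation carry over: the entropy term alone comes to +0.6 kcal/mol; the rest of the correction, +0.9 kcal/mol, is zero-point energy and thermal enthalpy. Across all classes, over 17,607 computed steps in which one molecule becomes another (none larger than 26 non-hydrogen atoms), the corrections centre on a median of +0.1 kcal/mol, with four in five between -1.6 kcal/mol and +3.1 kcal/mol; without a class to go by, the rule by the count of molecules gives the estimate: the electronic reaction energy itself, with a margin of 3.0 kcal/mol. For the 55 steps counted in this class alone the correction has a median of +1.3 kcal/mol and spans +0.8 kcal/mol to +1.8 kcal/mol in four cases of five; the step told here stands inside that range. The reaction energy in free energy of a further step of this class is estimated as its electronic reaction energy plus 1.3 kcal/mol, the margin being 0.5 kcal/mol, and at least four in five of the counted corrections lie that near the median; the margins told here describe the correction's spread, not the reaction energy's accuracy. Worked on this step, the rule by the count of molecules keeps -11.6 kcal/mol; the calculation has -10.1 kcal/mol; the two lie 1.5 kcal/mol apart, inside the count's margin of 3.0 kcal/mol. The class's rule yields -11.6 kcal/mol plus 1.3 kcal/mol, that is -10.3 kcal/mol, and leaves 0.2 kcal/mol to the computed -10.1 kcal/mol: inside the class's margin of 0.5 kcal/mol; here the class's rule comes nearer.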